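Look at what sits on or next to the reacting atoms in `Br[C:2]([CH:1]=[CH2:4])=[CH2:6].C/[N:8]=[CH:9]/C1CC1>>C[N:8]1[CH2:6][C:2](Br)=[CH:1][CH2:4][C@H:9]1C1CC1`. The bromine stands on C2, an inner carbon of the diene, and C6 is the methylene end beside it. The other methylene end is C4, bonded to C1. In the second molecule, N8 bears the methyl group and C9 bears the cyclopropyl group. What must happen? C4-C9 forms and C6-N8 forms. C1-C2 rises to a double bond. C4-C1 drops to a single bond, C2-C6 drops to a single bond, and C9-N8 drops to a single bond.

The step drawn here, read from left to right, is a hetero-Diels-Alder reaction of a diene with a heterodienophile.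

Where were the structures found? The saddle point and the minima on both sides were optimised at B3LYP-D3(BJ)/def2-SVP, in gas phase. At the saddle point the reacting atoms form a ring of six atoms, and the transition state is endo, with the cyclopropyl group as reference group. Every other level you meet here is a single point on those structures. Two questions are open for you. How high is this barrier at each level, and how far does the number shift from one level to another?

Unless something else is named, barriers are counted from the separated molecules and given in electronic energy, in the gas phase, at B3LYP-D3(BJ)/def2-SVP. For this step the calculation gives a 20.3 kcal/mol barrier at B3LYP-D3(BJ)/def2-SVP in the gas phase, in electronic energy, above the separated molecules. The reaction itself comes with a -33.4 kcal/mol reaction energy at B3LYP-D3(BJ)/def2-SVP in the gas phase, in electronic energy, between the separate, relaxed molecules of the two sides.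

Now keep the structures and change the level. Start with the two levels whose names begin like the geometry's own. One carries a 32.2 kcal/mol barrier at B3LYP/6-31G(d)//B3LYP-D3(BJ)/def2-SVP in the gas phase, in electronic energy, above the separated molecules. With it comes a -23.5 kcal/mol reaction energy at B3LYP/6-31G(d)//B3LYP-D3(BJ)/def2-SVP in the gas phase, in electronic energy, between the separate, relaxed molecules of the two sides. Set against B3LYP-D3(BJ)/def2-SVP, B3LYP/6-31G(d)//B3LYP-D3(BJ)/def2-SVP raises the barrier, counted from the separated molecules, by 11.9 kcal/mol; both barriers are in electronic energy in the gas phase. The other carries a 24.9 kcal/mol barrier at B3LYP-D3(BJ)/def2-TZVP//B3LYP-D3(BJ)/def2-SVP in the gas phase, in electronic energy, above the separated molecules. With it comes a -25.3 kcal/mol reaction energy at B3LYP-D3(BJ)/def2-TZVP//B3LYP-D3(BJ)/def2-SVP in the gas phase, in electronic energy, between the separate, relaxed molecules of the two sides. Set against B3LYP-D3(BJ)/def2-SVP, B3LYP-D3(BJ)/def2-TZVP//B3LYP-D3(BJ)/def2-SVP raises the barrier, counted from the separated molecules, by 4.6 kcal/mol; both barriers are in electronic energy in the gas phase.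

Turn now to the remaining three levels, each with another functional. What does the next one give? It carries a 23.2 kcal/mol barrier at M06-2X/6-31G(d)//B3LYP-D3(BJ)/def2-SVP in the gas phase, in electronic energy, above the separated molecules. With it comes a -38.8 kcal/mol reaction energy at M06-2X/6-31G(d)//B3LYP-D3(BJ)/def2-SVP in the gas phase, in electronic energy, between the separate, relaxed molecules of the two sides. Set against B3LYP-D3(BJ)/def2-SVP, M06-2X/6-31G(d)//B3LYP-D3(BJ)/def2-SVP raises the barrier, counted from the separated molecules, by 2.9 kcal/mol; both barriers are in electronic energy in the gas phase. Then comes a 21.3 kcal/mol barrier at PBE0-D3(BJ)/def2-TZVP//B3LYP-D3(BJ)/def2-SVP in the gas phase, in electronic energy, above the separated molecules. Beside it stands a -36.6 kcal/mol reaction energy at PBE0-D3(BJ)/def2-TZVP//B3LYP-D3(BJ)/def2-SVP in the gas phase, in electronic energy, between the separate, relaxed molecules of the two sides. The final level carries a 26.7 kcal/mol barrier at ωB97M-V/def2-TZVP//B3LYP-D3(BJ)/def2-SVP in the gas phase, in electronic energy, above the separated molecules. With it comes a -34.0 kcal/mol reaction energy at ωB97M-V/def2-TZVP//B3LYP-D3(BJ)/def2-SVP in the gas phase, in electronic energy, between the separate, relaxed molecules of the two sides. Set against B3LYP-D3(BJ)/def2-SVP, ωB97M-V/def2-TZVP//B3LYP-D3(BJ)/def2-SVP raises the barrier, counted from the separated molecules, by 6.4 kcal/mol; both barriers are in electronic energy in the gas phase.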